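Which groups sit on and next to the reacting atoms in `C1COC([N:6]=[C:3]=[N:5]C2OCCO2)O1.[O:8]=[CH:9][OH:4]>>C1COC([NH:6]/[C:3](=[N:5]/C2OCCO2)[O:8][CH:9]=[O:4])O1`? C3 is the central carbon of the carbodiimide, doubly bonded to N5 and to N6 and carrying nothing else. N5 and N6 each bear one substituent, a five-membered ring of three carbons and two oxygens, attached through the ring carbon that lies between the two oxygens. The second molecule is formic acid: C9 carries one hydrogen, a double bond to O8 and a single bond to O4, and O4 bears H4.

As drawn, from left to right, this step is an addition of a carboxylic acid to a carbodiimide over a ring of six, giving the O-acylisourea.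

Which bonds are new on the product side? N6-H4 forms, and C3-O8 forms. The oxygen that ends up on C3 is O8, the doubly bonded oxygen of the acid.

Which bonds are gone? O4-H4 breaks, and H4 passes from O4 to N6.

What becomes of the drawn double bonds? N6-C3 drops to a single bond. O8-C9 drops to a single bond as well. C9-O4 rises to a double bond, and the two oxygens of the acid trade roles as drawn.

What stands at the reacting atoms in the product `[O:4]=[CH:9][O:8]/[C:3](=[N:5]\C1OCCO1)[NH:6]C1OCCO1`? C3 has three neighbours: N6, which bears the former H4 and its ring substituent; N5, doubly bonded and bearing its ring substituent; and O8, which links C3 to C9. C9, with its hydrogen and with O4 as its carbonyl oxygen, is a formyl group on O8.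

Electronic energies in the gas phase are used throughout; the two levels differ in how the energy is computed, not in the structures: the geometries are those of B3LYP-D3(BJ)/def2-SVP; by reaction energy is meant the difference between the separate, relaxed molecules of the two sides.

For this step the calculation gives a reaction energy of -15.3 kcal/mol at M06-2X/def2-TZVP and of -16.0 kcal/mol at ωB97M-V/def2-TZVP; the shift is -0.7 kcal/mol.

In this class, with 71 steps counted, the median shift is -1.1 kcal/mol, with eight of ten between -1.4 kcal/mol and -0.8 kcal/mol; among those counted, this step lies over that span.

With a further step of this class in hand, the reaction energy at ωB97M-V/def2-TZVP is estimated as the one at M06-2X/def2-TZVP less 1.1 kcal/mol, allowing 0.3 kcal/mol, as far as that span reaches from the median; the margin tells how well the one level can stand in for the other in this class, not how accurate either is.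

For this step the rule yields -15.3 kcal/mol less 1.1 kcal/mol, that is -16.4 kcal/mol; at ωB97M-V/def2-TZVP the calculation gives -16.0 kcal/mol; the two values lie 0.4 kcal/mol apart, outside the margin; the rule aside, 0.7 kcal/mol separates the value at M06-2X/def2-TZVP from the value at ωB97M-V/def2-TZVP.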